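`C/[N:2]=[CH:4]/[CH:9]=[CH:1]\[O:5][C:8](=O)c1cccc(F)c1>>C[N:2](/[CH:4]=[CH:9]\[CH:1]=[O:5])[C:8](=O)c1cccc(F)c1`

`C[Si](C)(C)C[C:8](=O)[O:5]/[CH:1]=[CH:9]\[CH:4]=[N:2]\C>>C[Si](C)(C)C[C:8](=O)[N:2](C)/[CH:4]=[CH:9]\[CH:1]=[O:5]`

As drawn, from left to right, either reaction is a 1,5-shift of an acyl group from oxygen to nitrogen.

What stays the same in both reactions is the five-atom chain N2, C4, C9, C1, O5. N2 carries a methyl group and is joined to C4 by a double bond: that end of the chain is an imine. C9 and C1 share a second double bond, and O5 sits on C1 and is bonded to the carbonyl carbon C8: that end is an enol ester. Each reactant is therefore an imine and an enol ester in one molecule.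

In both reactions, N2-C8 forms and O5-C8 breaks. Along the chain, C4-C9 rises to a double bond, C1-O5 rises to a double bond, N2-C4 drops to a single bond and C9-C1 drops to a single bond.

One group is changed, and it sits directly on C8, the carbon that carries both the forming bond and the breaking bond. In the 3-fluorophenyl member, C8 bears a benzene ring, with the fluorine further off at the position meta to C8. In the (trimethylsilyl)methyl member, C8 bears a methylene carbon, and that carbon carries a silicon atom with three methyl groups.

Each product is an amide: C8 keeps its carbonyl oxygen and is bonded to N2, which still holds its methyl group. The chain from N2 ends in an aldehyde, with C1 as its carbon and O5 as its oxygen.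

Two barriers that lie 1.0 kcal/mol or less apart count as too close to call; the level B3LYP-D3(BJ)/def2-SVP and the gas phase apply to every barrier here; each structure is optimised at B3LYP-D3(BJ)/def2-SVP, and the harmonic frequencies are computed on it at the same level; both members' barriers are counted from the reactant at its lowest located minimum; 298.15 K and 1 atm, ideal gas, are the conditions of the free energies.

The 3-fluorophenyl member's barrier stands at 12.4 kcal/mol and the (trimethylsilyl)methyl member's at 13.7 kcal/mol in electronic energy; between the two lies a gap of 1.3 kcal/mol, the 3-fluorophenyl member being the lower.

In free energy the barrier is 14.2 kcal/mol for the 3-fluorophenyl member and 15.9 kcal/mol for the (trimethylsilyl)methyl member: the 3-fluorophenyl member has the lower barrier, by 1.7 kcal/mol.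

The change from electronic energy to free energy moves the 3-fluorophenyl member's barrier by +1.8 kcal/mol and the (trimethylsilyl)methyl member's by +2.2 kcal/mol; the gap between the two, counted as the (trimethylsilyl)methyl member's barrier less the 3-fluorophenyl member's, changes from +1.3 kcal/mol to +1.7 kcal/mol, by 0.4 kcal/mol.

For the 171 pairs counted in this class, which 150 reactions make up, the median size of a barrier's move is 2.2 kcal/mol, that of a gap's move 0.4 kcal/mol; 1.0 kcal/mol or less is the move of eight gaps in ten; 103 of the pairs have a gap that is called in electronic energy: in free energy the order is kept in 92 of these, turned round in none and too close to call in 11; the count takes in this pair too.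

Should a further pair of this class come up, the estimate of the gap in free energy is the gap in electronic energy, to within 1.0 kcal/mol in eight cases of ten; a single barrier is another matter: its median move, 2.2 kcal/mol, is at least twice the gap's, 0.4 kcal/mol; these numbers are on the change of the kind of energy alone, not on how true the harmonic treatment is.

The gap of this pair moves by 0.4 kcal/mol, which lies within the 1.0 kcal/mol that covers eight cases of ten; and the order stands: the lower barrier is the 3-fluorophenyl member's in electronic energy and in free energy.

How often such an estimate holds was counted on some computed cases of the class; for further cases it may hold less often.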